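`CC1(C)[CH:9]=[CH:4][CH:1]=[CH:6]1.CNC(=O)[CH:7]=[CH2:8]`

What number is the barrier of this step, given that one saddle point can be quoted in several kinds of energy? The ring in which the bonds change has six atoms, C9, C4, C1, C6, C7 and C8, in the reaction `CC1(C)[CH:9]=[CH:4][CH:1]=[CH:6]1.CNC(=O)[CH:7]=[CH2:8]>>CNC(=O)[C@@H:7]1[C@H:6]2C(C)(C)[C@H:9]([CH:4]=[CH:1]2)[CH2:8]1`. As drawn, from left to right, this step is a Diels-Alder reaction. The five-membered ring of the first reactant carries two methyl groups on the carbon between C9 and C6. In the second reactant, C7 bears the methylcarbamoyl group and C8 is a methylene end. C9-C8 and C6-C7 are the two new bonds. C9-C4, C1-C6 and C8-C7 each drop to a single bond, and C4-C1 rises to a double bond. The transition state is endo, with the amide carbonyl group s-cis to the C8-C7 double bond.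

How high is the saddle point above the two molecules, counted in bare electronic energy? What happens to that figure with zero-point energy, with enthalpy and with free energy? What do the treatment of low modes and the standard state do to it? And where does the step lead?

For the numbers that follow, unless something else is named, barriers are counted from the separated molecules and given in electronic energy, in the gas phase, at ωB97M-V/def2-TZVP//B3LYP-D3(BJ)/def2-SVP. The starting figure is a barrier of 16.6 kcal/mol at ωB97M-V/def2-TZVP//B3LYP-D3(BJ)/def2-SVP in the gas phase, in electronic energy, above the separated molecules. The first correction brings a barrier of 18.2 kcal/mol at ωB97M-V/def2-TZVP//B3LYP-D3(BJ)/def2-SVP in the gas phase, in electronic energy with zero-point energy, above the separated molecules. At B3LYP-D3(BJ)/def2-SVP in the gas phase, electronic energy with zero-point energy in place of electronic energy raises the barrier, counted from the separated molecules, by 1.6 kcal/mol.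

The enthalpy of activation is the heat taken up at constant pressure in going from the separated molecules to the saddle point. For this quantity the calculation has a barrier of 17.4 kcal/mol at ωB97M-V/def2-TZVP//B3LYP-D3(BJ)/def2-SVP in the gas phase, in enthalpy, above the separated molecules. At B3LYP-D3(BJ)/def2-SVP in the gas phase, enthalpy in place of electronic energy moves the barrier, counted from the separated molecules, by 0.8 kcal/mol: the two values count as about the same.

The next kind of energy brings a barrier of 31.4 kcal/mol at ωB97M-V/def2-TZVP//B3LYP-D3(BJ)/def2-SVP in the gas phase, in free energy (harmonic, 1 atm), above the separated molecules. At B3LYP-D3(BJ)/def2-SVP in the gas phase, free energy (harmonic, 1 atm) in place of electronic energy raises the barrier, counted from the separated molecules, by 14.8 kcal/mol. A new treatment of the low modes gives a barrier of 31.8 kcal/mol at ωB97M-V/def2-TZVP//B3LYP-D3(BJ)/def2-SVP in the gas phase, in free energy (low modes after Grimme, 1 atm), above the separated molecules. The other standard state then gives a barrier of 29.9 kcal/mol at ωB97M-V/def2-TZVP//B3LYP-D3(BJ)/def2-SVP in the gas phase, in free energy (low modes after Grimme, 1 M), above the separated molecules. With the harmonic treatment, that standard state gives a barrier of 29.5 kcal/mol at ωB97M-V/def2-TZVP//B3LYP-D3(BJ)/def2-SVP in the gas phase, in free energy (harmonic, 1 M), above the separated molecules.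

The step shows a -25.3 kcal/mol reaction energy at ωB97M-V/def2-TZVP//B3LYP-D3(BJ)/def2-SVP in the gas phase, in electronic energy, between the minima at the two ends of the path. The calculation finds a -21.6 kcal/mol reaction energy at B3LYP-D3(BJ)/def2-SVP in the gas phase, in electronic energy, between the minima at the two ends of the path.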